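Bonds to make, reading off `C1CC1/[CH:5]=[CH:9]/[CH:1]=[CH2:4].C/[CH:7]=[CH:3]/[N+](=O)[O-]>>C[C@H:7]1[CH2:4][CH:1]=[CH:9][C@H:5](C2CC2)[C@@H:3]1[N+](=O)[O-]`: C4-C7 and C5-C3 are the two that form, and the drawing shows no atom pair losing its bond outright. The rest is reshuffling. C4-C1 drops to a single bond, and so does C9-C5. C1-C9 rises to a double bond. On the other partner, C7-C3 drops to a single bond.

The step drawn here, read from left to right, is a Diels-Alder reaction.

Now the substituents. C4 is the bare methylene end of the chain, and C5 at the opposite end carries the cyclopropyl group. C7 carries a methyl group and C3 carries the nitro group. The new bonds join C4 to C7 and C5 to C3, and the drawn product has a six-membered carbon ring with one double bond, C1-C9. In that ring the cyclopropyl, nitro and methyl groups stand on three neighbouring atoms, C5, C3 and C7.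

The geometries come from B3LYP-D3(BJ)/def2-SVP: the saddle point and the minima on both sides were optimised there, and each of the other levels is a single point on those geometries. At the saddle point the reacting atoms form a ring of six atoms, and the shape is endo. Two things are open. How high is the barrier at each level? And how far apart do the levels put it?

For the energies: what follows is electronic energy at B3LYP-D3(BJ)/def2-SVP in the gas phase, with each barrier counted from the separated molecules, wherever nothing else is named. Starting with the geometry's own level, the calculation has an 8.2 kcal/mol barrier in electronic energy above the separated molecules at B3LYP-D3(BJ)/def2-SVP in the gas phase. The first single point gives a 6.8 kcal/mol barrier in electronic energy above the separated molecules at PBE0-D3(BJ)/def2-SVP//B3LYP-D3(BJ)/def2-SVP in the gas phase. The second brings a 16.7 kcal/mol barrier in electronic energy above the separated molecules at ωB97X-D/def2-TZVP//B3LYP-D3(BJ)/def2-SVP in the gas phase. The third comes out with a 10.2 kcal/mol barrier in electronic energy above the separated molecules at M06-2X/6-31G(d)//B3LYP-D3(BJ)/def2-SVP in the gas phase.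

Next, the two ends of the step, in the same sequence. The geometry's own level has a reaction energy that comes to -44.2 kcal/mol in electronic energy between the separate, relaxed molecules of the two sides at B3LYP-D3(BJ)/def2-SVP in the gas phase. The first single point returns a reaction energy that comes to -53.9 kcal/mol in electronic energy between the separate, relaxed molecules of the two sides at PBE0-D3(BJ)/def2-SVP//B3LYP-D3(BJ)/def2-SVP in the gas phase. The second returns a reaction energy that comes to -44.5 kcal/mol in electronic energy between the separate, relaxed molecules of the two sides at ωB97X-D/def2-TZVP//B3LYP-D3(BJ)/def2-SVP in the gas phase. The third returns a reaction energy that comes to -51.4 kcal/mol in electronic energy between the separate, relaxed molecules of the two sides at M06-2X/6-31G(d)//B3LYP-D3(BJ)/def2-SVP in the gas phase.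

Back to the barrier, now as shifts against the geometry's own level, one single point at a time. From B3LYP-D3(BJ)/def2-SVP to PBE0-D3(BJ)/def2-SVP//B3LYP-D3(BJ)/def2-SVP the barrier, counted from the separated molecules, falls by 1.4 kcal/mol; both barriers are in electronic energy in the gas phase. Next, from B3LYP-D3(BJ)/def2-SVP to ωB97X-D/def2-TZVP//B3LYP-D3(BJ)/def2-SVP the barrier, counted from the separated molecules, rises by 8.5 kcal/mol; both barriers are in electronic energy in the gas phase. Finally, from B3LYP-D3(BJ)/def2-SVP to M06-2X/6-31G(d)//B3LYP-D3(BJ)/def2-SVP the barrier, counted from the separated molecules, rises by 2.0 kcal/mol; both barriers are in electronic energy in the gas phase.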